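`Fc1ccccc1/[CH:7]=[CH:3]/[O:9][CH2:6][C:1]#[CH:2]`

A: On C7 sits a phenyl ring with an ortho fluorine, and C3 beside it carries O9. O9 is tied through the methylene C6 to the alkyne carbon C1, and C2 is the terminal alkyne carbon. The reaction as drawn is `Fc1ccccc1/[CH:7]=[CH:3]/[O:9][CH2:6][C:1]#[CH:2]>>Fc1ccccc1[C@@H:7]([CH:2]=[C:1]=[CH2:6])[CH:3]=[O:9]`.

B: Which bonds change?

A: C7-C2 forms and O9-C6 breaks. C3-O9 rises to a double bond, C6-C1 rises to a double bond, C1-C2 drops from a triple to a double bond, and C7-C3 drops to a single bond. The reacting atoms form a ring of six atoms at the transition state. As drawn, from left to right, this step is a propargyl Claisen-type [3,3]-sigmatropic rearrangement to an allene.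

B: From the structures alone, how would the barrier look?

A: The forecaster reasoned that the aryl ring would ease the transition state through radical-like character at C7. It reasoned that the alkyne would cost something because it would have to bend. It expected the forming carbonyl to help.

B: And the energy of the whole step?

A: The forecaster expected the new carbonyl double bond and the new carbon-carbon single bond to make the step strongly downhill. It expected the allene and the lost conjugation to pay back part of that.

B: Now the calculation. What is the reference?

A: Convention first: unless something else is named, an energy here is an electronic energy at ωB97M-V/def2-TZVP on geometries from B3LYP-D3(BJ)/def2-SVP in the gas phase, and a barrier is counted from the reactant at its lowest located minimum. The calculation gives a 31.3 kcal/mol barrier in electronic energy above the reactant at its lowest located minimum at ωB97M-V/def2-TZVP//B3LYP-D3(BJ)/def2-SVP in the gas phase. The blind forecast of 29.0 kcal/mol for the barrier in electronic energy above the reactant at its lowest located minimum at ωB97M-V/def2-TZVP//B3LYP-D3(BJ)/def2-SVP in the gas phase lies 2.3 kcal/mol under the calculated value.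

B: Walk me through the kinds of energy.

A: Next in line stands a 29.2 kcal/mol barrier in electronic energy with zero-point energy above the reactant at its lowest located minimum at ωB97M-V/def2-TZVP//B3LYP-D3(BJ)/def2-SVP in the gas phase.

B: What is the enthalpy of activation?

A: It is the heat taken up at constant pressure in reaching the transition state. This step shows a 28.9 kcal/mol barrier in enthalpy above the reactant at its lowest located minimum at ωB97M-V/def2-TZVP//B3LYP-D3(BJ)/def2-SVP in the gas phase.

B: And free energy?

A: The harmonic treatment yields a 29.7 kcal/mol barrier in free energy (harmonic, 1 atm) above the reactant at its lowest located minimum at ωB97M-V/def2-TZVP//B3LYP-D3(BJ)/def2-SVP in the gas phase. The other standard state yields a 29.7 kcal/mol barrier in free energy (harmonic, 1 M) above the reactant at its lowest located minimum at ωB97M-V/def2-TZVP//B3LYP-D3(BJ)/def2-SVP in the gas phase. The treatment of low modes yields a 29.6 kcal/mol barrier in free energy (low modes after Grimme, 1 atm) above the reactant at its lowest located minimum at ωB97M-V/def2-TZVP//B3LYP-D3(BJ)/def2-SVP in the gas phase. Its counterpart at the other standard state is a 29.6 kcal/mol barrier in free energy (low modes after Grimme, 1 M) above the reactant at its lowest located minimum at ωB97M-V/def2-TZVP//B3LYP-D3(BJ)/def2-SVP in the gas phase.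

B: Where else can the count start?

A: The path has its own reactant end as a second starting point. Counting from it yields a 30.2 kcal/mol barrier in electronic energy above the minimum at the reactant end of the path at ωB97M-V/def2-TZVP//B3LYP-D3(BJ)/def2-SVP in the gas phase.

B: Where does the step lead?

A: The path closes with a reaction energy in electronic energy between the minima at the two ends of the path at ωB97M-V/def2-TZVP//B3LYP-D3(BJ)/def2-SVP in the gas phase that comes to -20.4 kcal/mol. The calculation also holds a reaction energy in electronic energy between the minima at the two ends of the path at B3LYP-D3(BJ)/def2-SVP in the gas phase that comes to -20.2 kcal/mol. The separate molecules give a reaction energy in electronic energy between the separate, relaxed molecules of the two sides at ωB97M-V/def2-TZVP//B3LYP-D3(BJ)/def2-SVP in the gas phase that comes to -19.6 kcal/mol. The blind forecast of -15.0 kcal/mol for the reaction energy in electronic energy between the separate, relaxed molecules of the two sides at ωB97M-V/def2-TZVP//B3LYP-D3(BJ)/def2-SVP in the gas phase lies 4.6 kcal/mol over the calculated value.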